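The bonds to be made and broken stand in the reaction `[H]/N=[CH:9]\[CH:4](O)/[C:3](C)=[N:6]\[H]>>[H]/N=[CH:9]\[NH:6]/[C:3](C)=[CH:4]/O`: N6-C9 forms and C4-C9 breaks. This step is classed by the bonds that change in it: a carbon-nitrogen bond forms, a carbon-carbon bond breaks, a carbon-carbon single bond becomes a double bond and a carbon-nitrogen double bond becomes a single bond; the other members are steps that start from one molecule, taken from a public data set and computed anew, that share this pattern. In the steps of one class the same bonds change and the same ones share an atom; the members have at most 10 non-hydrogen atoms.

The reactant is an open chain. At one end stands C9, a carbon with one hydrogen and a double bond to a nitrogen that bears a hydrogen of its own. The single bond C4-C9 ties this unit to C4, a saturated carbon that bears a hydroxyl group and one hydrogen. C4 is joined to C3, which carries a methyl group and a double bond to N6, and N6 bears one hydrogen. In the step C3-C4 rises to a double bond and N6-C3 drops to a single bond. At the saddle point the reacting atoms C3, C4, N6 and C9 form a ring of four atoms. In the product N6 bears C3, C9 and one hydrogen, C9 bears N6 where the reactant had C4, and C3 and C4 are the two ends of a double bond, with the methyl group on C3 and the hydroxyl group on C4.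

In this class one molecule passes through the saddle point; level, geometries and harmonic frequencies: B3LYP-D3(BJ)/def2-SVP, gas phase; both barriers count from the minimum at the reactant end of the path. Vibrations keep half a quantum each even at absolute zero: the zero-point energy; its change on the way to the saddle point goes into the barrier. -2.5 kcal/mol: that is the correction of this step, whose barrier is 71.3 kcal/mol in electronic energy and 68.8 kcal/mol with zero-point energy. -2.1 kcal/mol is the median correction over 281 of the class's steps, and -3.2 kcal/mol to -1.4 kcal/mol holds four in five of them; the step told here lies inside that range. With 2.1 kcal/mol taken off, the electronic barrier met the barrier with zero-point energy within 1.1 kcal/mol in at least four of five counted steps; the same serves for a further step of the class. Here: 69.2 kcal/mol with the median correction, 68.8 kcal/mol by the calculation: 0.4 kcal/mol apart, inside the margin.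

How often such an estimate holds was counted on some computed cases of the class; for further cases it may hold less often.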